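The bonds at stake in `CCO[C:3]#[CH:2].C[S:9][OH:8]>>CCO[C:3](=[CH2:2])[S@@:9](C)=[O:8]` are C2-H8 and C3-S9, which form, and O8-H8, which breaks: the hydrogen H8 leaves O8 for the end carbon C2 of the alkyne, and the sulfur S9 attaches to the inner alkyne carbon C3. The alkyne is ethoxyethyne, a plain two-carbon triple bond with one hydrogen on C2. On C3 stands an ethoxy group, joined through its oxygen, so the carbon that takes the sulfur is the one that already carries an oxygen. The other molecule is methanesulfenic acid, a short chain with a methyl group on S9 and the oxygen O8 on the other side of S9, with H8 on O8. The product is a vinyl sulfoxide. C2 is now a methylene end, and a double bond joins it to C3. C3 bears the sulfur next to the ethoxy oxygen, and S9 carries O8 as a sulfoxide oxygen, drawn with a double bond.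

38 reactions that we have computed ourselves make up a card (a summary in numbers, counted over reactions of one class) of this reaction's class: each is, as drawn, a syn addition of a sulfenic acid to an alkyne over five centres, giving the vinyl sulfoxide; all of them pair ethyne or a terminal alkyne with methanesulfenic acid or another sulfenic acid; each holds 5 to 9 non-hydrogen atoms in all. Among the card's reactions the group on the triple bond and the group on the sulfur of a sulfenic acid change. A barrier counts from the separated molecules; all energies are electronic, at ωB97M-V/def2-TZVP//B3LYP-D3(BJ)/def2-SVP in the gas phase. On the card the middle eight tenths of the barriers run from 8.6 kcal/mol to 15.7 kcal/mol, around a median of 13.2 kcal/mol. The card's test on itself: each member is left out in turn and given the median of the others; the mean absolute error is 1.9 kcal/mol, and 61% of the estimates lie within two kcal/mol. Left out in its turn, this reaction is given 13.2 kcal/mol. Computed, this reaction's barrier comes to 8.0 kcal/mol. Among the card's barriers this one lies under the lower end of the span that holds eight of ten. By 5.2 kcal/mol the estimate is too high: a miss larger than the card's mean error, 1.9 kcal/mol. At the saddle point, C2-H8 spans 1.43 Å to 1.59 Å over the card's middle eight tenths, is estimated at 1.45 Å and calculated at 1.59 Å; C3-S9 spans 2.32 Å to 2.42 Å over the card's middle eight tenths, is estimated at 2.38 Å and calculated at 2.30 Å; O8-H8 spans 1.08 Å to 1.17 Å over the card's middle eight tenths, is estimated at 1.16 Å and calculated at 1.08 Å.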